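`C[N+:6]([C-:1](c1ccccc1F)[CH:4]=[CH2:5])=[CH2:9]>>C[N:6]1[C:1](c2ccccc2F)=[CH:4][CH2:5][CH2:9]1`

`C[N+:6]([C-:1](c1ccc(C(F)(F)F)cc1)[CH:4]=[CH2:5])=[CH2:9]>>C[N:6]1[C:1](c2ccc(C(F)(F)F)cc2)=[CH:4][CH2:5][CH2:9]1`

Read from left to right, both reactions drawn here are of one class: each is a 1,5-electrocyclisation of a C-vinyl azomethine ylide.

The reacting skeleton is the same in both reactions. Each reactant, in the 2-fluorophenyl member and in the 4-(trifluoromethyl)phenyl member alike, holds an open chain of five atoms: C9, N6, C1, C4 and C5. N6 carries the formal positive charge, a methyl group and a double bond to the methylene carbon C9. C1 carries the formal negative charge and bears an aryl group and the vinyl group, whose two carbons are C4 and C5, with C5 as the methylene end.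

The two ends of the chain join: C9-C5 forms, and no bond breaks. In the same step C4-C5 drops to a single bond, N6-C9 drops to a single bond, and C1-C4 rises to a double bond.

The one group that is changed is the aryl group on C1. C1 takes part in no new bond, but its bond to C4 changes order, so this group stands directly on a reacting atom, two bonds from each end of the new bond. The 2-fluorophenyl member has a fluorine on the ring carbon next to the one attached to C1. The 4-(trifluoromethyl)phenyl member has a trifluoromethyl group on the ring carbon opposite that attachment.

Each product is a neutral five-membered ring of N6, C1, C4, C5 and C9, with the methyl group on N6, the aryl group on C1 and the ring double bond between C1 and C4.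

Which barrier is the lower is said only for gaps over 1.0 kcal/mol; the zero of both barriers is the reactant at its lowest located minimum; the numbers compared are electronic energies at B3LYP-D3(BJ)/def2-SVP; both media use one set of geometries, optimised in the gas phase.

The 2-fluorophenyl member's barrier stands at 12.0 kcal/mol and the 4-(trifluoromethyl)phenyl member's at 10.8 kcal/mol in the gas phase, a gap of 1.2 kcal/mol with the 4-(trifluoromethyl)phenyl member as the lower.

The barriers in a conductor-like polarizable continuum model of acetonitrile are 11.8 kcal/mol for the 2-fluorophenyl member and 11.1 kcal/mol for the 4-(trifluoromethyl)phenyl member; the gap, 0.7 kcal/mol, is too close to call.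

Going from the gas phase to the conductor-like model of acetonitrile, the barrier of the 2-fluorophenyl member moves by -0.2 kcal/mol, that of the 4-(trifluoromethyl)phenyl member by +0.3 kcal/mol; the gap, the 4-(trifluoromethyl)phenyl member's barrier less the 2-fluorophenyl member's, goes from -1.2 kcal/mol to -0.7 kcal/mol: a move of 0.5 kcal/mol.

Across 123 counted pairs of 79 reactions in this class, 0.3 kcal/mol is the median size of a barrier's move and 0.2 kcal/mol that of a gap's; eight of ten gaps move by 1.0 kcal/mol or less; counted over the 61 pairs whose gap is called in the gas phase: the same order in the conductor-like model of acetonitrile in 44, the other order in none, too close to call in 17; this pair is one of those counted.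

Turning to a further pair of the class, the gap in the gas phase carries over to the conductor-like model of acetonitrile as it is, within 1.0 kcal/mol in eight cases of ten; a single barrier moves further, though by less than twice as much: 0.3 kcal/mol in the median against 0.2 kcal/mol; these numbers are on the change of medium alone, not on how true the continuum model is.

With 0.5 kcal/mol, the move of this pair's gap lies within the allowance of 1.0 kcal/mol; the 4-(trifluoromethyl)phenyl member has the lower barrier in the gas phase; in the conductor-like model of acetonitrile the two are too close to call.

How often such an estimate holds was counted on some computed cases of the class; for further cases it may hold less often.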